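How far along its path does the saddle point of this step lie, and does the step go with others of its class?

Begin at the reactant end of the path, before any bond has started to change, with the step as drawn: `CC(C)(C)[C:6]1=[CH:8][C:3](=O)[C:4](=[O:7])[N:5]1C>>CC(C)(C)/[C:6](=[N:5]\C)[CH:8]=[C:3]=O.[C-:4]#[O+:7]`. The step drawn here, read from left to right, is a loss of carbon monoxide from a pyrrole-2,3-dione to an imidoylketene.

Take the left side atom by atom. The reactant is a single ring of five atoms. N5 is bonded to C4 and to C6, and it carries a methyl group. C4 is a carbonyl carbon, double-bonded to O7. Its ring neighbour C3 is a second carbonyl carbon, and the oxygen on C3 bears no label in the drawing. C8 carries the one hydrogen on the ring; it is bonded to C3 on one side and joined to C6 by the double bond of the ring. C6 is bonded back to N5 and carries a tert-butyl group. The reacting atoms therefore bear a methyl group on N5, a tert-butyl group on C6, a hydrogen on C8 and a carbonyl oxygen on C3.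

Now read the right side, where two molecules stand and the ring is gone. One is carbon monoxide, made of C4 and O7 and drawn with a formal negative charge on C4 and a formal positive charge on O7. The other is an open chain. In it, C6 still carries the tert-butyl group and is double-bonded to N5, which still carries its methyl group. C6 is also bonded to C8, which still has its hydrogen, and C8 is double-bonded to C3, which is in turn double-bonded to its oxygen.

Comparing the two sides gives the list of changes. Two bonds break, N5-C4 and C4-C3, and both of them are bonds to C4. No bond forms between atoms that were unbonded in the reactant, so every other change is one of bond order. N5-C6 rises to a double bond. C3-C8 rises to a double bond. C8-C6 drops to a single bond. C4-O7, drawn double in the reactant, is drawn triple in carbon monoxide.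

Counted from the minimum at the reactant end of the path, the energies are electronic, at B3LYP-D3(BJ)/def2-SVP in the gas phase; how far a bond has come is measured by the share made of its change in Wiberg bond order from end to end of the path. The barrier comes to 47.7 kcal/mol, the reaction energy to +40.7 kcal/mol. At the saddle point N5-C4 measures 2.11 Å (bond order 0.32) and C4-C3 measures 2.37 Å (bond order 0.18). 76%: so far, on the mean, the two breaking bonds have come at the saddle point; over 49 steps of the class, computed alike, the median is 75%, and the middle eight tenths run from 71% to 78%: this step lies inside that span. These steps split at their median reaction energy, +39.7 kcal/mol: the less uphill half has its saddle points at a median of 73%, the other half at 75%: in this class the bonds have come less far at the saddle points of the less uphill steps; this step is of the more uphill half. Three classes computed alike, in the order of their median reaction energies, each with that median and with the median of how far the bonds have come at its saddle points: a loss of carbon dioxide from a dioxazolone to an isocyanate (the Lossen type), 65 steps: -46.0 kcal/mol, 45%; a hetero-Diels-Alder reaction of a heterodiene with an alkene, 165 steps: -29.0 kcal/mol, 35%; this step's class, 49 steps: +39.7 kcal/mol, 75%. This step's reaction energy is better taken from ωB97M-V/def2-TZVP, which on the same geometries gives +32.7 kcal/mol. At ωB97M-V/def2-TZVP the median reaction energy for this step's class would be about +31 kcal/mol in place of +39.7 kcal/mol.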